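`FC(F)(F)[C:5]1=[C:7](Cl)[CH2:1][C:2](=[O:6])[CH2:8]1`

A: Both reactants are five-membered rings. C2 carries the carbonyl oxygen O6 and sits between the methylene carbons C1 and C8, chlorine stands on C7, and C5 and C7 share the ring double bond. The trifluoromethyl member is `[O:6]=[C:2]1[CH2:1][C:7](Cl)=[C:5](C(F)(F)F)[CH2:8]1`, the tert-butyl member `CC(C)(C)C1=C(Cl)CC(=O)C1`.

B: Which bonds go, and where is the varied group relative to them?

A: C1-C2 and C8-C2 break, carbon monoxide leaves, and a chlorinated diene stays behind. The group stands on C5. That atom loses no bond, and it is bonded to C8, one of the two carbons that part from C2.

B: What would one expect from that position?

A: The forecaster reasoned that the tert-butyl group would release electrons and help the alkene feed the breaking bonds. It expected that group to press less on the chlorine on C7 as the ring opens. The forecaster thought the trifluoromethyl group would pull density out of the C5-C7 double bond and would make the breaking bonds harder to loosen. The forecaster expected the tert-butyl member to have the lower barrier, and it guessed a definite gap.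

B: What does the calculation give for the two barriers?

A: What follows is electronic energy at ωB97M-V/def2-TZVP on geometries from B3LYP-D3(BJ)/def2-SVP in the gas phase wherever nothing else is named, with each barrier counted from the minimum at the reactant end of the path. The blind forecast that the tert-butyl member would have the lower barrier does not hold: the barrier in electronic energy above the minimum at the reactant end of the path at ωB97M-V/def2-TZVP//B3LYP-D3(BJ)/def2-SVP in the gas phase for the trifluoromethyl member, 56.4 kcal/mol, is lower than that for the tert-butyl member, 59.8 kcal/mol.

B: And the gap between them?

A: The barrier in electronic energy above the minimum at the reactant end of the path at ωB97M-V/def2-TZVP//B3LYP-D3(BJ)/def2-SVP in the gas phase of the tert-butyl member lies 3.4 kcal/mol above that of the trifluoromethyl member. On its size, the blind forecast of 2.0 kcal/mol for the gap by which the tert-butyl member would lie below the other, both barriers taken in electronic energy above the minimum at the reactant end of the path at ωB97M-V/def2-TZVP//B3LYP-D3(BJ)/def2-SVP in the gas phase, came out 5.4 kcal/mol too large.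

B: Now the transition states. The group stands next to C8, and the bond to ask about is C8-C2.

A: By bond order is meant the Wiberg bond order in the IAO basis, at B3LYP-D3(BJ)/def2-SVP. The two members are about the same in the C8-C2 distance, the share of its change in bond order that C1-C2 has made and the share of its change in bond order that C8-C2 has made, all at the transition state.

B: And the other bond to C2?

A: C1-C2 at the transition state of the trifluoromethyl member, 2.16 Å, is longer than C8-C2, 2.10 Å. C1-C2 at the transition state of the tert-butyl member, 2.13 Å, and C8-C2, 2.11 Å, are about the same.

B: How do the two breaking bonds stand in progress within each member?

A: At the transition state of the trifluoromethyl member, C1-C2 and C8-C2 are about equally far along. C1-C2 and C8-C2 are about equally far along at the transition state of the tert-butyl member. As for the place on the path, the transition state is central in both members.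

B: Where does the step end?

A: The reaction energy in electronic energy between the minima at the two ends of the path at ωB97M-V/def2-TZVP//B3LYP-D3(BJ)/def2-SVP in the gas phase for the trifluoromethyl member, 24.9 kcal/mol, and that for the tert-butyl member, 25.8 kcal/mol, are about the same.

B: How far does the effect hang on the level?

A: The trifluoromethyl member shows a barrier of 54.8 kcal/mol in electronic energy above the minimum at the reactant end of the path at B3LYP-D3(BJ)/def2-SVP in the gas phase for the trifluoromethyl member. The tert-butyl member shows a barrier of 57.5 kcal/mol in electronic energy above the minimum at the reactant end of the path at B3LYP-D3(BJ)/def2-SVP in the gas phase for the tert-butyl member.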